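The drawn structures place three species on the left of the arrow: `CC(C)c1ccc(S(=O)(=O)n2ccc([C@@H](c3ccc(Cl)cc3Cl)[OH:7])c2)cc1.CN(C)c1cc[n+:8]([C:9](C)=O)cc1.CC(=O)[O-:5]>>CC(C)c1ccc(S(=O)(=O)n2ccc([C@@H](c3ccc(Cl)cc3Cl)[O:7][C:9](C)=O)c2)cc1.CC(=O)[OH:5].CN(C)c1cc[n:8]cc1`. As drawn, the step is an acyl transfer from an acyl pyridinium ion to an alcohol, with a carboxylate taking the proton. The substrate is a secondary alcohol. Its carbon bearing O7 also carries a phenyl ring with two chlorine atoms and a pyrrole ring whose nitrogen bears an arylsulfonyl group. In the acetyl dimethylaminopyridinium, the acetyl carbon C9 is bonded to the positively charged ring nitrogen N8, and a dimethylamino group stands on the ring opposite N8. The acetate carries the negative charge on O5. Across the arrow, O7-C9 forms and H7-O5 forms, while C9-N8 breaks and O7-H7 breaks.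

The forecaster had the structures, the bonds that change, the method and what was asked, but no number. It pictured the reactants as a tightly bound ion pair and expected charge attraction to stabilise them. The forecaster reasoned that the same pairing should also assist the step because charge is neutralised. It thought the dimethylamino group should make the acetyl carbon less electrophilic, though the carbonyl would remain strongly activated. It judged that both rings of the substrate should withdraw electrons, leaving the hydroxyl group slightly more acidic and its oxygen less nucleophilic. The forecaster inferred a figure for the barrier from these points.

The forecaster expected O7-C9 in the transition state to be advanced and long. It reasoned that the weak nitrogen-carbon bond should let the acyl group transfer early, and that the strongly exothermic neutralisation should favour a reactant-like structure. The forecaster expected O7-H7 to be clearly stretched, with the proton between O7 and O5 and nearer O7. It reasoned that acetate should be a very strong base, and that developing oxonium character should make H7 more acidic.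

The neural network potential OrbMol v2 gave both energies and geometries. The potential was built to copy ωB97M-V/def2-TZVPD. A small network taught on like steps at the potential's target DFT level adjusted the electronic energies and left the geometries unchanged. Energies are gas-phase electronic energy, measured from the starting minimum; in that minimum the molecules form a single complex. The computation shows an activation barrier of 11.2 kcal/mol. The blind guess of 12.0 kcal/mol for the barrier proved 0.8 kcal/mol too high. For the step as a whole, the calculation reports a reaction energy that comes to -11.8 kcal/mol, from the first minimum to the last, where the products stay together as one complex. A single arrangement and conformer of the partners was followed, and a lower one may exist.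

The remaining question is the geometry of the saddle point. GFN2-xTB provided the bond orders, of Wiberg's kind. For the link between the acetyl carbon and the ring nitrogen, the calculation shows C9-N8 of length 1.45 Å at the path's reactant end and C9-N8 measuring 1.52 Å at the transition state. The same structure carries a bond order of 0.83 for C9-N8. On the acetate side, the optimised structure shows H7-O5 of length 1.19 Å in the transition state and a bond order of 0.44 for H7-O5. The products show an H7-O5 length of 0.98 Å at the path's end.

The contact between the alcohol oxygen and the acetyl carbon appears as O7-C9 measuring 1.99 Å at the saddle point. The forecast of 1.70 Å for O7-C9 proved 0.29 Å too short. This contact comes with a bond order of 0.30 for O7-C9, and the products show an O7-C9 separation of 1.37 Å at the end of the path.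

The hydroxyl group of the substrate comes with a bond order of 0.38 for O7-H7 in the transition structure. Its two lengths are O7-H7 measuring 0.99 Å at the reactant end of the path and O7-H7 measuring 1.22 Å at the saddle. The forecast of 1.13 Å for O7-H7 came out 0.09 Å too short. Zero-point energy is missing from the electronic energies, and a hydrogen moves in this step. The path ends with the pyridine off the carbon, and a shallow adduct in between cannot be ruled out at the reference level.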